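`C/[N+:8]([CH2-:7])=[CH:9]/[C:2](C)=O.CO[CH:4]=[CH2:3]>>CO[C@H:4]1[CH2:7][N:8](C)[C@H:9]([C:2](C)=O)[CH2:3]1`

`C=C/[CH:9]=[N+:8](/C)[CH2-:7].CO[CH:4]=[CH2:3]>>C=C[C@@H:9]1[N:8](C)[CH2:7][C@@H:4](OC)[CH2:3]1`

The two reactions shown share their class: either one, taken from left to right as drawn, is a 1,3-dipolar cycloaddition of an azomethine ylide to an alkene.

One group separates the two structures: the group on C9 is acetyl in the acetyl member, bonded through its carbonyl carbon C2, and vinyl in the vinyl member. On the left-hand side of each reaction stand two molecules. One is the ylide, a chain of C7, N8 and C9, with a formal negative charge on the methylene end C7, a formal positive charge on N8, and a double bond between N8 and C9. The other is an alkene with a double bond between C3 and C4 and a methoxy group on C4. The right-hand side of each reaction holds one molecule, built on a five-membered ring of C3, C4, C7, N8 and C9, with no formal charges. That ring has two bonds that the left-hand side lacks: C9-C3 forms and C7-C4 forms. C3-C4 drops to a single bond, and the double bond between N8 and C9 drops to a single bond as well. The changed group sits directly on C9, an atom whose bonds change, on both sides: in the ylide on the doubly bonded end of the chain, in the ring on the carbon between N8 and C3.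

Lower means further towards the negative; at 1.0 kcal/mol or less apart, two reaction energies are too close to call; the structures of reactants and products were optimised once, in the gas phase, and both media use them; the four reaction energies are electronic energies, computed at B3LYP-D3(BJ)/def2-SVP; both reaction energies are defined alike: the difference between the separate, relaxed molecules of the two sides, with the left-hand side subtracted.

Taken in the gas phase, the reaction energy is -45.5 kcal/mol in the acetyl member's case and -56.3 kcal/mol in the vinyl member's; the vinyl member's reaction energy is the lower of the two, by 10.8 kcal/mol.

For the reaction energy in a conductor-like polarizable continuum model of toluene the calculation returns -42.9 kcal/mol for the acetyl member and -54.5 kcal/mol for the vinyl member; the two differ by 11.6 kcal/mol, with the vinyl member the lower.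

Run the vinyl member's reaction forwards and the acetyl member's backwards, on paper: the energy of that exchange is the vinyl member's reaction energy less the acetyl member's.

Putting the conductor-like model of toluene in place of the gas phase shifts the acetyl member's reaction energy by +2.6 kcal/mol and the vinyl member's by +1.8 kcal/mol; with its sign, the difference is -10.8 kcal/mol before and -11.6 kcal/mol after the change, 0.8 kcal/mol apart.

In this class, where 381 pairs of 354 reactions are counted, the median sizes are 2.3 kcal/mol for the shift of a reaction energy and 0.3 kcal/mol for the change of a difference; in eight pairs out of ten the change stays at 0.5 kcal/mol or less; 298 pairs can be ranked in the gas phase, and in the conductor-like model of toluene the ranking is unchanged in 288, reversed in none and lost, as too close, in 10; this pair was itself counted.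

For one more pair from the class, no correction is applied: the difference in the gas phase is taken over in the conductor-like model of toluene, and eight times out of ten that misses by 0.5 kcal/mol or less; of the 298 ranked pairs the ranking survives in 288; single reaction energies are shifted at least twice as much, 2.3 kcal/mol against 0.3 kcal/mol in the median; the accuracy of the continuum model is not what these counts test.

For this pair the rule is off by 0.8 kcal/mol, a miss outside the 0.5 kcal/mol that covers eight pairs in ten; the vinyl member stays the lower member, in the gas phase and in the conductor-like model of toluene.

How often such an estimate holds was counted on some computed cases of the class; for further cases it may hold less often.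

With the geometries unchanged, a better level, ωB97M-V/def2-TZVP, gives gas-phase reaction energies of -51.6 kcal/mol for the acetyl member and -65.0 kcal/mol for the vinyl member.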